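As drawn, the azide `Fc1cccc([N:6]=[N+:4]=[N-:3])c1` is a chain of three nitrogens with two different ends. N6 carries the fluorinated phenyl ring, N4 in the middle bears the formal positive charge, and the terminal N3 bears the formal negative charge and no substituent. The alkene `C/[CH:8]=[CH:9]/CC#N` is also unsymmetrical. Its double bond joins C8, which bears a methyl group, to C9, which bears a cyanomethyl group, and the two substituents stand trans. A methylene separates the cyano group from the double bond. Two ends meet two ends, and this leaves two possible pairings.

Path 1 is drawn as `Fc1cccc([N:6]=[N+:4]=[N-:3])c1.C/[CH:8]=[CH:9]/CC#N>>C[C@H:8]1[N:6](c2cccc(F)c2)[N:4]=[N:3][C@@H:9]1CC#N`: the bonds N6-C8 and N3-C9 form, placing the aryl-bearing nitrogen next to the methyl-bearing carbon. Path 2 is drawn as `Fc1cccc([N:6]=[N+:4]=[N-:3])c1.C/[CH:8]=[CH:9]/CC#N>>C[C@@H:8]1[N:3]=[N:4][N:6](c2cccc(F)c2)[C@H:9]1CC#N`: here N6-C9 and N3-C8 form, placing the same nitrogen next to the carbon with the cyanomethyl group. Each path makes two bonds and gives a ring of five atoms, `C[C@@H:8]1[C@@H:9](CC#N)[N:3]=[N:4][N:6]1c1cccc(F)c1` on path 1 and `C[C@@H:8]1[N:3]=[N:4][N:6](c2cccc(F)c2)[C@H:9]1CC#N` on path 2. On both paths, N6-N4 and the alkene bond between C8 and C9 drop to single bonds.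

The forecaster reasoned that neither substituent could polarise the double bond strongly. It reasoned that any regiochemical bias would come from inductive effects and from the size of the groups. The forecaster mistook N3 for the nucleophilic end of the azide and N6 for the electrophilic end, whereas in an azide the substituted nitrogen is the nucleophilic end and the terminal one the electrophilic end. The forecaster reasoned that the cyano group would leave C9 the slightly poorer carbon (probably a mistake, as C8 is more likely the poorer one), so that on these premises N3 should prefer to bond to C9. It judged that N6 should then pair with the methyl-bearing C8. The forecaster argued that the aryl ring on N6 would also sit better beside the small methyl group than beside the longer cyanomethyl chain. The forecaster expected that path 1 would have the lower barrier by a small margin.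

The setting, unless another is named: electronic energy, ωB97M-V/def2-TZVP//B3LYP-D3(BJ)/def2-SVP, the gas phase, with a barrier measured from the separated molecules. The blind forecast that path 1 would have the lower barrier does not hold: the barrier in electronic energy above the separated molecules at ωB97M-V/def2-TZVP//B3LYP-D3(BJ)/def2-SVP in the gas phase on path 1, 19.0 kcal/mol, and that on path 2, 19.5 kcal/mol, are about the same.

What do the two saddle points look like? In each transition state the reacting atoms form a ring of five atoms. The bond orders are of Wiberg's kind, in the IAO basis, at B3LYP-D3(BJ)/def2-SVP. N6-C8 at the transition state of path 1, 2.16 Å, is longer than N3-C9, 2.11 Å. Measured by bond order, N6-C8 has covered 33% of the way to its product bond order at the transition state of path 1, and N3-C9 has covered 38% of the way to its product bond order.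

The same two questions apply to path 2, where the pairing of the ends is swapped. N6-C9 at the transition state of path 2, 2.17 Å, is longer than N3-C8, 2.08 Å. By the same measure, N6-C9 has covered 33% of the way to its product bond order at the transition state of path 2, and N3-C8 has covered 40% of the way to its product bond order. As to the position of the saddle points along the reaction, the transition state is early in both paths.

Set side by side, the barrier in electronic energy above the separated molecules at ωB97M-V/def2-TZVP//B3LYP-D3(BJ)/def2-SVP in the gas phase of path 2 and that of path 1 lie 0.5 kcal/mol apart, which counts as about the same. Path 1 and path 2 lie too close to name a winner.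

Turning to the product side, the reaction energy in electronic energy between the separate, relaxed molecules of the two sides at ωB97M-V/def2-TZVP//B3LYP-D3(BJ)/def2-SVP in the gas phase on path 1, -32.0 kcal/mol, and that on path 2, -31.7 kcal/mol, are about the same.

One comparison remains, taken at the level of the geometry optimisation. The barrier in electronic energy above the separated molecules at B3LYP-D3(BJ)/def2-SVP in the gas phase on path 1, 12.7 kcal/mol, and that on path 2, 13.1 kcal/mol, are about the same.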